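`C[C@@H:2](C(F)(F)F)[CH2:8][N+:5](C)(C)[O-:7]>>C[C:2](C(F)(F)F)=[CH2:8].C[N:5](C)[OH:7]`

`CCO[C@H:2](C)[CH2:8][N+:5](C)(C)[O-:7]>>CCO[C:2](C)=[CH2:8].C[N:5](C)[OH:7]`

As drawn, from left to right, either reaction is a Cope elimination.

The single change between the two structures is the group on C2: a trifluoromethyl group in the trifluoromethyl member, and in the ethoxy member an ethoxy group, bound to C2 through its oxygen. Each reactant is a tertiary amine oxide. N5 carries a formal positive charge, two methyl groups, C8 and the oxide oxygen O7, which carries a formal negative charge. C8 is a methylene carbon linking N5 to C2, and C2 is a stereocentre bearing H2, a methyl group, C8 and the varied group.

In both reactions, H2-O7 forms, while H2-C2 and C8-N5 break in the same step, and C2-C8 rises to a double bond. The varied group therefore sits directly on a reacting atom: C2 gives up H2 and becomes one end of the new double bond. No bond of the varied group itself changes.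

Both members give dimethylhydroxylamine, in which O7 bears the former H2 and N5 is neutral. The second product is an alkene with a methylene end at C8. C2 carries methyl and trifluoromethyl groups in the trifluoromethyl member, and methyl and ethoxy groups in the ethoxy member, whose alkene is an enol ether.

No structure is optimised anew for the other kind of energy: geometries and harmonic frequencies are those of B3LYP-D3(BJ)/def2-SVP; the level and the medium stay the same throughout: B3LYP-D3(BJ)/def2-SVP, in the gas phase; the zero of both barriers is the reactant at its lowest located minimum; which barrier is the lower is said only for gaps over 1.0 kcal/mol; 298.15 K and 1 atm, ideal gas, are the conditions of the free energies.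

In electronic energy one finds a barrier of 15.8 kcal/mol for the trifluoromethyl member and of 23.7 kcal/mol for the ethoxy member, a gap of 7.9 kcal/mol with the trifluoromethyl member as the lower.

The trifluoromethyl member comes to a barrier of 11.2 kcal/mol in free energy, the ethoxy member to one of 18.1 kcal/mol: the trifluoromethyl member has the lower barrier, by 6.9 kcal/mol.

The barriers move by -4.6 kcal/mol for the trifluoromethyl member and by -5.6 kcal/mol for the ethoxy member between electronic energy and free energy; the gap between the two, counted as the ethoxy member's barrier less the trifluoromethyl member's, changes from +7.9 kcal/mol to +6.9 kcal/mol, by 1.0 kcal/mol.

For the 65 pairs counted in this class, which 82 reactions make up, a barrier's move has a median size of 4.5 kcal/mol, a gap's move one of 0.9 kcal/mol, and eight of ten gaps move by no more than 1.5 kcal/mol; 57 of the pairs have a gap that is called in electronic energy: in free energy the order is kept in 46 of these, turned round in none and too close to call in 11; this pair is among those counted.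

When a further pair of the class is taken up, the gap in free energy is usually found within 1.5 kcal/mol of the gap in electronic energy; the barriers themselves move at least twice as far: 4.5 kcal/mol in the median against 0.9 kcal/mol; these numbers leave aside how near the harmonic treatment comes to the truth.

With 1.0 kcal/mol, the move of this pair's gap lies within the allowance of 1.5 kcal/mol; the trifluoromethyl member has the lower barrier in electronic energy and in free energy alike: the order holds.

How often such an estimate holds was counted on some computed cases of the class; for further cases it may hold less often.

Outside that comparison, on the same geometries, the more reliable ωB97M-V/def2-TZVP gives electronic barriers of 23.5 kcal/mol for the trifluoromethyl member and 32.6 kcal/mol for the ethoxy member.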